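`CS/[CH:1]=[CH:2]/[CH:8]=[CH2:6].C1COC([CH:3]=[O:5])O1`

Notes to self on this one. Bonds to make: C1-C3 and C6-O5, in `CS/[CH:1]=[CH:2]/[CH:8]=[CH2:6].C1COC([CH:3]=[O:5])O1>>CS[C@@H:1]1[CH:2]=[CH:8][CH2:6][O:5][C@@H:3]1C1OCCO1`. Each of C1-C2, C8-C6 and C3-O5 drops to a single bond, and C2-C8 rises to a double bond. C1 carries the sulfur with its methyl group. C3 and O5 are the aldehyde group, and C3 also carries the five-membered ring with two oxygens. In the product, C1, C2, C8, C6, O5 and C3 make one ring of six atoms as drawn.

The step drawn here, read from left to right, is a hetero-Diels-Alder reaction of a diene with a heterodienophile.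

At the saddle point the reacting atoms form a ring of six atoms, and the shape is endo. The saddle point and the minima on both sides were optimised at B3LYP-D3(BJ)/def2-SVP, and every other level here is a single point on those geometries. What does each of those other levels do to the barrier for this one saddle point? And how high is the barrier at each of them?

To fix the convention before any number, energies are given in electronic energy at B3LYP-D3(BJ)/def2-SVP in the gas phase and a barrier is counted from the separated molecules, unless something else is named.

Shifts come up front. Begin with the pair of levels that share a functional, one basis set and then the other. In electronic energy in the gas phase, the change from B3LYP-D3(BJ)/def2-SVP to M06-2X/6-31G(d)//B3LYP-D3(BJ)/def2-SVP raises the barrier, counted from the separated molecules, by 2.3 kcal/mol. For the other basis set of that pair, in electronic energy in the gas phase, the change from B3LYP-D3(BJ)/def2-SVP to M06-2X/6-311+G(d,p)//B3LYP-D3(BJ)/def2-SVP raises the barrier, counted from the separated molecules, by 4.9 kcal/mol. For the remaining level, with its own functional and basis set, in electronic energy in the gas phase, the change from B3LYP-D3(BJ)/def2-SVP to ωB97M-V/def2-TZVP//B3LYP-D3(BJ)/def2-SVP raises the barrier, counted from the separated molecules, by 7.4 kcal/mol.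

Now the barriers themselves, in the same order. The starting point is a 13.1 kcal/mol barrier at B3LYP-D3(BJ)/def2-SVP in the gas phase, in electronic energy, above the separated molecules. For the pair, the calculation has a 15.4 kcal/mol barrier at M06-2X/6-31G(d)//B3LYP-D3(BJ)/def2-SVP in the gas phase, in electronic energy, above the separated molecules. Its partner carries an 18.0 kcal/mol barrier at M06-2X/6-311+G(d,p)//B3LYP-D3(BJ)/def2-SVP in the gas phase, in electronic energy, above the separated molecules. The remaining single point stands at a 20.5 kcal/mol barrier at ωB97M-V/def2-TZVP//B3LYP-D3(BJ)/def2-SVP in the gas phase, in electronic energy, above the separated molecules.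

Reaction energies go in their own paragraph, same order again. Taking `C=C/C=C/SC` and `O=CC1OCCO1` over to `CS[C@@H]1C=CCO[C@@H]1C1OCCO1`, the computed starting point is a -29.3 kcal/mol reaction energy at B3LYP-D3(BJ)/def2-SVP in the gas phase, in electronic energy, between the separate, relaxed molecules of the two sides. The pair carries a -35.8 kcal/mol reaction energy at M06-2X/6-31G(d)//B3LYP-D3(BJ)/def2-SVP in the gas phase, in electronic energy, between the separate, relaxed molecules of the two sides and a -31.1 kcal/mol reaction energy at M06-2X/6-311+G(d,p)//B3LYP-D3(BJ)/def2-SVP in the gas phase, in electronic energy, between the separate, relaxed molecules of the two sides. The remaining single point comes to a -29.5 kcal/mol reaction energy at ωB97M-V/def2-TZVP//B3LYP-D3(BJ)/def2-SVP in the gas phase, in electronic energy, between the separate, relaxed molecules of the two sides.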